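`O=[S:3]1(=O)[CH2:8][CH:6]=[CH:7][CH:10]=[C:5](c2c(F)c(F)c(F)c(F)c2F)[CH2:2]1`

Start with the ring as drawn. Sulfur S3 carries two oxygens and is bonded to two methylene carbons, C2 and C8. C2 sits next to C5, which bears the pentafluorophenyl group, and C8 sits next to C6. The ring holds two carbon-carbon double bonds, C6=C7 and C10=C5, and it has seven atoms in all.

The reaction on paper is `O=[S:3]1(=O)[CH2:8][CH:6]=[CH:7][CH:10]=[C:5](c2c(F)c(F)c(F)c(F)c2F)[CH2:2]1>>O=[S:3]=O.Fc1c(F)c(F)c([C:5](/[CH:10]=[CH:7]\[CH:6]=[CH2:8])=[CH2:2])c(F)c1F`.

The step drawn here, read from left to right, is a cheletropic loss of sulfur dioxide from a 2,7-dihydrothiepine 1,1-dioxide to a hexa-1,3,5-triene whose middle double bond is cis along the chain.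

Two bonds break, C2-S3 and C8-S3, and sulfur leaves with both of its oxygens. The forecaster reasoned that both bonds would go in one concerted event. The forecaster reasoned that the flexible ring and the weak carbon-sulfur bonds would keep the cost down. The forecaster thought that the pentafluorophenyl group would lower the barrier slightly by stabilising negative charge on the carbon framework. The forecaster argued that added conjugation should offset much of the cost of losing two carbon-sulfur bonds. It concluded that the electronic energy should stay mildly uphill.

Now for real figures on this step. For what comes next, unless something else is named, an energy here is an electronic energy at ωB97M-V/def2-TZVP on geometries from B3LYP-D3(BJ)/def2-SVP in the gas phase, and a barrier is counted from the reactant at its lowest located minimum. The calculation finds a 37.0 kcal/mol barrier in electronic energy above the reactant at its lowest located minimum at ωB97M-V/def2-TZVP//B3LYP-D3(BJ)/def2-SVP in the gas phase. The blind forecast of 28.0 kcal/mol for the barrier in electronic energy above the reactant at its lowest located minimum at ωB97M-V/def2-TZVP//B3LYP-D3(BJ)/def2-SVP in the gas phase was 9.0 kcal/mol too low.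

That bare figure is one of several ways to quote the same saddle point. With zero-point energy, the step shows a 34.2 kcal/mol barrier in electronic energy with zero-point energy above the reactant at its lowest located minimum at ωB97M-V/def2-TZVP//B3LYP-D3(BJ)/def2-SVP in the gas phase. As an enthalpy, the same saddle point stands at a 34.8 kcal/mol barrier in enthalpy above the reactant at its lowest located minimum at ωB97M-V/def2-TZVP//B3LYP-D3(BJ)/def2-SVP in the gas phase. Free energy brings a 33.3 kcal/mol barrier in free energy (harmonic, 1 atm) above the reactant at its lowest located minimum at ωB97M-V/def2-TZVP//B3LYP-D3(BJ)/def2-SVP in the gas phase, and the Grimme treatment of low modes brings a 33.5 kcal/mol barrier in free energy (low modes after Grimme, 1 atm) above the reactant at its lowest located minimum at ωB97M-V/def2-TZVP//B3LYP-D3(BJ)/def2-SVP in the gas phase. For a dissolved species, the standard state of a free energy is the fixed concentration at which that species is taken to be present. On that footing the ring has a 33.3 kcal/mol barrier in free energy (harmonic, 1 M) above the reactant at its lowest located minimum at ωB97M-V/def2-TZVP//B3LYP-D3(BJ)/def2-SVP in the gas phase, and the low-mode version has a 33.5 kcal/mol barrier in free energy (low modes after Grimme, 1 M) above the reactant at its lowest located minimum at ωB97M-V/def2-TZVP//B3LYP-D3(BJ)/def2-SVP in the gas phase.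

Next, keep the structures and change the method. The barrier in electronic energy above the reactant at its lowest located minimum in the gas phase, always with the saddle point and the minima on both sides as optimised at B3LYP-D3(BJ)/def2-SVP, comes to 20.1 kcal/mol at B3LYP-D3(BJ)/def2-SVP, 25.4 kcal/mol at B3LYP-D3(BJ)/def2-TZVP, 34.3 kcal/mol at M06-2X/def2-TZVP, 30.5 kcal/mol at ωB97X-D/def2-SVP and 37.0 kcal/mol at ωB97M-V/def2-TZVP. Each method can then be set beside the one behind the geometries. For one, set against B3LYP-D3(BJ)/def2-SVP, B3LYP-D3(BJ)/def2-TZVP//B3LYP-D3(BJ)/def2-SVP raises the barrier, counted from the reactant at its lowest located minimum, by 5.3 kcal/mol, both in electronic energy in the gas phase. Then, set against B3LYP-D3(BJ)/def2-SVP, ωB97X-D/def2-SVP//B3LYP-D3(BJ)/def2-SVP raises the barrier, counted from the reactant at its lowest located minimum, by 10.4 kcal/mol, both in electronic energy in the gas phase. Finally, set against B3LYP-D3(BJ)/def2-SVP, M06-2X/def2-TZVP//B3LYP-D3(BJ)/def2-SVP raises the barrier, counted from the reactant at its lowest located minimum, by 14.2 kcal/mol, both in electronic energy in the gas phase.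

That leaves the far side of the step. The path ends with a reaction energy in electronic energy between the minima at the two ends of the path at ωB97M-V/def2-TZVP//B3LYP-D3(BJ)/def2-SVP in the gas phase that comes to 21.4 kcal/mol. The geometry's own method has a reaction energy in electronic energy between the minima at the two ends of the path at B3LYP-D3(BJ)/def2-SVP in the gas phase that comes to 11.0 kcal/mol. The separated products show a reaction energy in electronic energy between the separate, relaxed molecules of the two sides at ωB97M-V/def2-TZVP//B3LYP-D3(BJ)/def2-SVP in the gas phase that comes to 22.1 kcal/mol. The blind forecast of 10.0 kcal/mol for the reaction energy in electronic energy between the separate, relaxed molecules of the two sides at ωB97M-V/def2-TZVP//B3LYP-D3(BJ)/def2-SVP in the gas phase was 12.1 kcal/mol too low.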